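Study notes, one step. What the forecaster could see: the drawn reaction, the bonds that change, the level and the medium. What it could not see: any number from the calculation.

The reaction as drawn: `CC(=O)OC[C:3]1=[CH:2][CH:6]=[CH:5][C@:4]1(C)[CH:9]=O>>CC(=O)OC[C:3]1=[C:4](C)[C@@H:5]([CH:9]=O)[CH:6]=[CH:2]1`.

Reading the drawing: the ring has five atoms, C3, C2, C6, C5 and C4. In the reactant C4 is the quaternary ring carbon, and it carries a methyl group and the formyl carbon C9. C3 carries the acetoxymethyl group, and C5 carries a hydrogen. C3 and C2 share one ring double bond, and C6 and C5 share the other. Across the arrow C9-C4 breaks and C9-C5 forms. C5 ends up as the ring carbon holding both the hydrogen and the formyl group, while C4 keeps its methyl group and joins the diene. C4-C3 rises to a double bond and C6-C2 rises to a double bond. C5-C6 drops to a single bond and C2-C3 drops to a single bond. C9 keeps its hydrogen and its oxygen as drawn, and the ester group on the side chain stays as it is.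

The step drawn here, read from left to right, is a [1,5]-sigmatropic shift of an acyl group around a cyclopentadiene ring.

The forecaster reasoned that C9 should pass from C4 to C5 in a single motion. It pictured C9 roughly midway between C4 and C5 at the transition state. The forecaster argued that the carbonyl of the formyl group could accept electron density from the diene during the transfer. It reasoned that this should stabilise the bridged transition state. The forecaster concluded that a formyl shift should be much easier than a shift of a saturated carbon such as the methyl group on C4. To the forecaster the barrier should sit below that of an alkyl shift. The forecaster expected both partial bonds at the transition state to be stretched, with C9-C4 a little shorter than C9-C5. The forecaster guessed a value for the barrier and for each of the two distances, and it judged the transition state central.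

Now the calculation, geometry to begin with. Two distances need watching, one on each side of the moving carbon. Take the breaking bond: the optimised structures have C9-C4 at 1.55 Å at the reactant end of the path, and the saddle point has C9-C4 at 1.87 Å at the transition state. The forecast of 2.15 Å for C9-C4 was 0.28 Å too long. Over to the forming bond, where the computed structures have C9-C5 at 1.53 Å at the product end of the path and C9-C5 at 1.86 Å at the transition state. On this distance, the forecast of 2.22 Å for C9-C5 was 0.36 Å too long. C9-C5 at the transition state, 1.86 Å, and C9-C4, 1.87 Å, are about the same.

Bond orders next, for the ring as well as for the moving carbon. Bond orders are Wiberg bond orders in the IAO basis and charges are IAO charges, at B3LYP-D3(BJ)/def2-SVP. At the saddle point the two bonds around C9 come out as C9-C5 with a bond order of 0.46 at the transition state and C9-C4 with a bond order of 0.44. Around the ring, the saddle point has C4-C3 with a bond order of 1.26 and C6-C2 with a bond order of 1.45. The ring also shows C5-C6 with a bond order of 1.30 and C2-C3 with a bond order of 1.40.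

How far have the two bonds at C9 come? C9-C5 has made 47% of its change in bond order, and C9-C4 has made 54% of its change in bond order. On average the two forming and breaking bonds stand at 50% of their change in bond order. As for the look of the saddle point, the blind forecast that the transition state would be central holds: this is a central transition state. What about the course of the path? The path runs in one stage, and along the path C9-C4 and C9-C5 change together.

That leaves the energies. The level is ωB97M-V/def2-TZVP//B3LYP-D3(BJ)/def2-SVP in the gas phase and the energies are given in electronic energy, unless something else is named; a barrier is counted from the minimum at the reactant end of the path. Between its two ends the step carries a 0.7 kcal/mol reaction energy in electronic energy between the minima at the two ends of the path at ωB97M-V/def2-TZVP//B3LYP-D3(BJ)/def2-SVP in the gas phase. Next, a continuum around the molecule. Going from the gas phase to the SMD (solvation model based on density) continuum model of acetonitrile at B3LYP-D3(BJ)/def2-SVP, in electronic energy, moves the barrier, counted from the reactant at its lowest located minimum, by 0.2 kcal/mol, which counts as about the same. In the second solvent, going from the gas phase to the SMD (solvation model based on density) continuum model of toluene at B3LYP-D3(BJ)/def2-SVP, in electronic energy, moves the barrier, counted from the reactant at its lowest located minimum, by 0.1 kcal/mol, which counts as about the same. Last comes the height itself, across five methods. Keeping the structures of the saddle point and of the minima on both sides as B3LYP-D3(BJ)/def2-SVP gave them, the barrier in electronic energy above the minimum at the reactant end of the path in the gas phase is 14.5 kcal/mol at B3LYP-D3(BJ)/def2-SVP, 14.4 kcal/mol at B3LYP-D3(BJ)/def2-TZVP, 11.9 kcal/mol at PBE0-D3(BJ)/def2-SVP, 15.1 kcal/mol at ωB97X-D/6-311+G(d,p) and 15.3 kcal/mol at ωB97M-V/def2-TZVP. The blind forecast of 17.0 kcal/mol for the barrier in electronic energy above the minimum at the reactant end of the path at ωB97M-V/def2-TZVP//B3LYP-D3(BJ)/def2-SVP in the gas phase was 1.7 kcal/mol too high, which counts as a hit.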